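`C/[N:6]=[C:5](C)/[CH:7]=[C:1](/c1cc(F)cc(F)c1)[CH3:4]`

On C1 of the reactant sit a difluorophenyl ring and the methyl carbon C4, which carries H4; C7 links C1 to C5, which bears a methyl group, and the imine nitrogen N6, double-bonded to C5, bears a methyl group of its own, as the labelled reaction shows: `C/[N:6]=[C:5](C)/[CH:7]=[C:1](/c1cc(F)cc(F)c1)[CH3:4]>>C[NH:6]/[C:5](C)=[CH:7]\[C:1](c1cc(F)cc(F)c1)=[CH2:4]`. H4-C4 breaks and H4-N6 forms; C4-C1 and C7-C5 each rise to a double bond, while C1-C7 and C5-N6 each drop to a single bond. As drawn, from left to right, this step is a [1,5] sigmatropic shift of hydrogen from a methyl group, cis to the imine carbon and facing the lone pair of nitrogen, to the nitrogen of a 1-azadiene, giving a dienamine.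

The forecaster reasoned that the chain must fold into a near-planar arrangement. It reasoned that the H4-C4 bond must stretch on the way to the saddle point. It expected nitrogen to take up the hydrogen readily, and that should lower the cost somewhat. The difluorophenyl ring was thought to have a weak effect on the barrier. The forecaster concluded that the barrier should stand somewhat below that of the corresponding carbon-to-carbon shifts. For the energy of the step, the forecaster reasoned that passing from imine to enamine costs energy. It expected a further cost from trading an internal trisubstituted alkene for a terminal one. The extended conjugation of the product should repay that only in part. The forecaster concluded that the step should cost energy overall.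

The barrier comes first. What follows is electronic energy at ωB97M-V/def2-TZVP on geometries from B3LYP-D3(BJ)/def2-SVP in the gas phase, with each barrier counted from the reactant at its lowest located minimum, wherever nothing else is named. The calculation gives a barrier that comes to 27.4 kcal/mol above the reactant at its lowest located minimum, in electronic energy at ωB97M-V/def2-TZVP//B3LYP-D3(BJ)/def2-SVP in the gas phase. The blind forecast of 33.0 kcal/mol for the barrier in electronic energy above the reactant at its lowest located minimum at ωB97M-V/def2-TZVP//B3LYP-D3(BJ)/def2-SVP in the gas phase proved 5.6 kcal/mol too high.

The choice of method is the next thing to vary. Level after level on the same structures (the saddle point and the minima on both sides, from B3LYP-D3(BJ)/def2-SVP), the barrier in electronic energy above the reactant at its lowest located minimum in the gas phase reads 23.2 kcal/mol at B3LYP-D3(BJ)/def2-SVP, 26.8 kcal/mol at M06-2X/def2-TZVP, 26.5 kcal/mol at ωB97X-D/6-311+G(d,p), 24.7 kcal/mol at ωB97X-D/def2-SVP and 27.4 kcal/mol at ωB97M-V/def2-TZVP. The shifts against the level of the geometry come next. With B3LYP-D3(BJ)/def2-SVP as the reference, M06-2X/def2-TZVP//B3LYP-D3(BJ)/def2-SVP gives a barrier, counted from the reactant at its lowest located minimum, that is 3.6 kcal/mol higher, in electronic energy in the gas phase. In the same way, with B3LYP-D3(BJ)/def2-SVP as the reference, ωB97X-D/6-311+G(d,p)//B3LYP-D3(BJ)/def2-SVP gives a barrier, counted from the reactant at its lowest located minimum, that is 3.3 kcal/mol higher, in electronic energy in the gas phase. Likewise, with B3LYP-D3(BJ)/def2-SVP as the reference, ωB97X-D/def2-SVP//B3LYP-D3(BJ)/def2-SVP gives a barrier, counted from the reactant at its lowest located minimum, that is 1.5 kcal/mol higher, in electronic energy in the gas phase.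

The step leads to the dienamine. The path carries a reaction energy of 2.3 kcal/mol between the minima at the two ends of the path, in electronic energy at ωB97M-V/def2-TZVP//B3LYP-D3(BJ)/def2-SVP in the gas phase. The same path shows a reaction energy of 1.9 kcal/mol between the minima at the two ends of the path, in electronic energy at B3LYP-D3(BJ)/def2-SVP in the gas phase. The step also has a reaction energy of 0.9 kcal/mol between the reactant and the product, each at its lowest located minimum, in electronic energy at ωB97M-V/def2-TZVP//B3LYP-D3(BJ)/def2-SVP in the gas phase. The blind forecast of 7.0 kcal/mol for the reaction energy in electronic energy between the reactant and the product, each at its lowest located minimum at ωB97M-V/def2-TZVP//B3LYP-D3(BJ)/def2-SVP in the gas phase proved 6.1 kcal/mol too high.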